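In the drawn reaction, `N(S(c1ccc(cc1)C)(=O)=O)C([C@@H]1[CH:4]C[C@@H]([C@@](O)(C)C1)O)=O.N#C[CH:9]=[CH2:8]>>[C@@H]1(C(NS(=O)(=O)c2ccc(cc2)C)=O)[C@@H:4]([CH2:8][CH:9]C#N)C[C@@H]([C@@](C1)(O)C)O`, the radical centre C4 is a ring carbon bearing one hydrogen, and the ring carbon next to it carries the acyl sulfonamide group. The two hydroxyl groups and the methyl group sit on other ring carbons. In the acrylonitrile, C8 is the unsubstituted methylene end of the alkene, and C9 carries the cyano group. What happens here is an addition of a carbon radical to an alkene that carries an acceptor group. The bond C4-C8 forms, and C8-C9 drops to a single bond. In the product, the radical is drawn on C9, next to the cyano group.

The forecaster reasoned that a sigma bond replacing a pi bond would make the step exothermic, and that the cyano group would delocalise the new radical. It reasoned that the ring radical would be nucleophilic and the alkene a good acceptor, and that this polar match should keep the intrinsic barrier low. The forecaster thought that the hydroxyl groups and the sulfonamide could bind the nitrile well in the gas phase. It expected part of that binding to be lost as the alkene turned toward the radical centre, and that loss should add to the barrier. The forecaster expected a long forming bond at the saddle point because the step should be early and exothermic.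

The optimised structures give C4-C8 of length 2.36 Å at the saddle point and C4-C8 measuring 1.55 Å in the path's last minimum. The blind guess of 2.30 Å for C4-C8 in the transition state turned out 0.06 Å too short. The alkene bond shows C8-C9 of length 1.33 Å at the path's start, C8-C9 measuring 1.35 Å in the transition state and C8-C9 measuring 1.49 Å at the product end.

How large is the barrier? The origin of energies and geometries is the neural network potential OrbMol v2. Counting starts at the two partners' complex, in gas-phase electronic energy. The computation returns a barrier of 4.8 kcal/mol. The blind forecast of 8.0 kcal/mol for the barrier ended up 3.2 kcal/mol too high. For the overall balance of the step, the computed value is a -27.0 kcal/mol reaction energy, from start to end of the path. One conformer and arrangement of the partners was followed, and a lower one is not ruled out. The potential was trained to match ωB97M-V with def2-TZVPD.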